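I begin with what the forecaster had: the structures and the list of bonds that change. It had no number from the calculation. I write the step down as drawn. OrbMol v2, a neural network potential, gave the structures and energies.

`O[C@@H](C[N:4]1CCNCC1)[C@H](c1ccccc1)n1ccc2ccccc21.C=C[CH2:7][Br:9]>>C=C[CH2:7][N+:4]1(C[C@H](O)[C@H](c2ccccc2)n2ccc3ccccc32)CCNCC1.[Br-:9]`

As drawn, the step is a halide displacement at carbon by a tertiary amine.

I read the drawing. The substrate holds a six-membered ring with two nitrogen atoms. One ring nitrogen carries a hydrogen. The other is N4, and it bears the side chain. That side chain carries a hydroxyl group, a phenyl ring and an indole ring bonded through its nitrogen. In the allyl bromide, C7 is the methylene carbon, bonded to Br9 and to the vinyl group. I fix the changes. N4-C7 forms. C7-Br9 breaks. Two neutral molecules stand on the left. A cation and a bromide anion stand on the right.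

Now the forecast. The forecaster reasoned that no solvent would pay for the separation of charge. It thought only the attraction inside the ion pair would help. The forecaster argued that the vinyl group beside C7 would lower the barrier relative to a simple alkyl bromide. Bromide should leave easily, and N4 should be a fairly basic amine. The forecaster pictured the hydroxyl group reaching toward the departing bromide and easing the charge there. It judged that part of this help might exist in the reactants too, which would limit the gain. Weighing all this, the forecaster guessed one value for the barrier. For the geometry, the forecaster reasoned that ionisation would have to go far before the ion pair gained stability. It expected N4-C7 to be well formed at the transition state, though clearly longer than in the product. It expected C7-Br9 to be clearly stretched. The forecaster guessed one length for each bond.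

How high is the step? Gas-phase electronic energy is meant, and barriers count from the complex of the two partners, where nothing else is named.

The calculation gives a 21.6 kcal/mol barrier. Only one starting conformer was followed. The blind forecast of 16.0 kcal/mol for the barrier proved 5.6 kcal/mol too low.

I turn to the geometry. Wiberg bond orders and charges come from GFN2-xTB.

The new bond comes next. The product shows N4-C7 at 1.52 Å at the product end of the path. The saddle point shows a bond order of 0.31 for N4-C7 at the transition state and N4-C7 at 2.05 Å. The forecast of 2.10 Å for N4-C7 proved 0.05 Å too long, which counts as a hit.

Now the breaking bond. The reactant shows C7-Br9 at 1.97 Å at the reactant end of the path. The optimised saddle point has a bond order of 0.47 for C7-Br9 at the transition state and C7-Br9 at 2.55 Å. The forecast of 2.50 Å for C7-Br9 proved 0.05 Å too short, which counts as a hit. The potential stands in for ωB97M-V/def2-TZVPD.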